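`C[C@@:7]1(O)[O:6][CH2:1][CH2:9]1`

The bonds of this step change within one ring of atoms, C7, O6, C1 and C9: `C[C@@:7]1(O)[O:6][CH2:1][CH2:9]1>>C[C:7](O)=[O:6].[CH2:1]=[CH2:9]`. A carbon-carbon bond breaks, a carbon-oxygen bond breaks, a carbon-carbon single bond becomes a double bond and a carbon-oxygen single bond becomes a double bond: this pattern the step shares with the other members of its class, steps that start from one molecule, all from two public data sets, all recomputed at one level. Of a structure only the changing bonds, and which of them have an atom in common, decide on membership; 9 non-hydrogen atoms is the largest member's size. The reactant `C[C@:7]1(O)[CH2:9][CH2:1][O:6]1` is an oxetane, a saturated four-membered ring of one oxygen and three carbons. Its ring bonds are C7-O6, C1-O6, C1-C9 and C7-C9, and all four appear among the bonds that change. C7 is a stereocentre: besides its ring bonds to O6 and C9, it carries a methyl group and a hydroxyl group. C1 and C9 are methylene groups, each bearing two hydrogens. C7-C9 breaks and C1-O6 breaks; these two bonds have no atom in common. C1-C9 rises to a double bond, and C7-O6 rises to a double bond. At the saddle point the reacting atoms form a ring of four atoms. One molecule gives two: the products are ethene, `[CH2:1]=[CH2:9]`, with C1 and C9 as its two doubly bonded carbons, and acetic acid, `C[C:7](=[O:6])O`, in which C7 now bears a carbonyl oxygen, O6, and is no longer a stereocentre. In this class one molecule passes through the saddle point; level, geometries and harmonic frequencies: B3LYP-D3(BJ)/def2-SVP, gas phase; both barriers count from the minimum at the reactant end of the path. The zero-point energy is the vibrational energy left at absolute zero; the saddle point's share less the starting point's is added to the electronic barrier. This step's barrier: 51.7 kcal/mol in electronic energy, 48.9 kcal/mol with zero-point energy; the correction is -2.8 kcal/mol. 90 of this class's steps give a median correction of -3.1 kcal/mol; their middle four fifths span -4.0 kcal/mol to -2.4 kcal/mol; the step told here lies inside that range. With 3.1 kcal/mol taken off, the electronic barrier met the barrier with zero-point energy within 0.9 kcal/mol in at least four of five counted steps; the same serves for a further step of the class. For this step the median correction gives 48.6 kcal/mol, the computed barrier 48.9 kcal/mol: a gap of 0.3 kcal/mol, inside the margin.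

How often such an estimate holds was counted on some computed cases of the class; for further cases it may hold less often.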